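What bonds change in the step `C[C:1]1(C)[CH:6]=[CH:3][CH:8]=[C:4](c2ccccn2)[S:9]1>>C[C:1](C)=[CH:6]/[CH:3]=[CH:8]\[C:4](c1ccccn1)=[S:9]`, and what barrier does the calculation give for it? On the reactant, C1 carries two methyl groups and a single bond to S9, and it has no hydrogen. C4, the other ring neighbour of S9, carries a pyridine ring, attached through the carbon next to the pyridine nitrogen. C6, C3 and C8 each bear one hydrogen. The six-membered ring of the reactant `C[C:1]1(C)[CH:6]=[CH:3][CH:8]=[C:4](c2ccccn2)[S:9]1` consists of S9, C1, C6, C3, C8 and C4, and its drawn double bonds are C6-C3 and C8-C4. The step drawn here, read from left to right, is a six-electron ring opening of a 2H-thiopyran, in which the bond from sulfur to the saturated ring carbon breaks, to an open-chain thiocarbonyl compound with a cis middle double bond. S9-C1 breaks, and it is the one bond of the drawing that is lost outright. C6-C3 and C8-C4 each drop to a single bond. In the open-chain product `C[C:1](C)=[CH:6]/[CH:3]=[CH:8]\[C:4](c1ccccn1)=[S:9]`, the new double bonds are C1-C6, C3-C8 and S9-C4. C1 now bears its two methyl groups at the end of the chain, and S9 is terminal, bonded to C4 alone. Geometries from B3LYP-D3(BJ)/def2-SVP; on them electronic energies in the gas phase, barriers from the reactant at its lowest located minimum. 31.5 kcal/mol at M06-2X/def2-TZVP, 32.8 kcal/mol at ωB97M-V/def2-TZVP: this step's barrier moves by +1.3 kcal/mol between the two. Computed alike, 290 steps of its class show a median move of +1.2 kcal/mol; eight of ten are found in the span from +0.8 kcal/mol to +1.4 kcal/mol: this step lies inside that span. For a next step of this class computed alike, add the class's median to its barrier at M06-2X/def2-TZVP and allow 0.4 kcal/mol either way for the barrier at ωB97M-V/def2-TZVP: in the class itself that held for eight of ten or more of the steps. This step's own barriers, 31.5 kcal/mol at M06-2X/def2-TZVP and 32.8 kcal/mol at ωB97M-V/def2-TZVP, differ by 1.3 kcal/mol; counting the median in, the sum is 32.7 kcal/mol, the distance 0.1 kcal/mol: within the allowance. This step belongs to the 290 steps counted.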